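The forecaster's first thought on seeing `Brc1ccc([C:4](=[O:7])[CH2:1][SiH3:6])cc1>>Brc1ccc([C:4]([O:7][SiH3:6])=[CH2:1])cc1` was that the silicon would briefly bridge C1 and O7 as a pentacoordinate centre in a tight cyclic transition state. As drawn, from left to right, this step is a 1,3-shift of a silyl group from carbon to oxygen. As drawn, the Si6-C1 bond breaks and the Si6-O7 bond forms. C4-O7 drops to a single bond, and C1-C4 rises to a double bond. Three hydrogens sit on the silicon, and a benzene ring with a bromine opposite its point of attachment stands on C4.

How high should the barrier be? The forecaster reasoned that silicon would tolerate such bridging far better than carbon. It thought that this would make the shift feasible at all. It expected poor orbital overlap from the cyclic arrangement. The forecaster reasoned that hydrogens on the migrating silicon would bring no extra stabilization, and that only the oxygen lone pair could help the hypervalent centre. The forecaster concluded with a single figure for the barrier in the gas phase.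

Where on the path should the saddle point lie? The forecaster reasoned that a silicon-oxygen bond would be considerably stronger than a silicon-carbon bond. It expected the new carbon-carbon pi bond and the aryl conjugation to make up largely for the lost carbonyl pi bond. That release of energy should pull the transition state toward the reactant side. The forecaster argued that a tight cyclic shift would still need both partial bonds substantially developed, and it concluded that the transition state would be central.

What lengths should the two partial bonds have at that point? The forecaster pictured a bridging silicon with the Si6-C1 bond stretched well beyond its normal length and the forming Si6-O7 bond still long. It guessed one figure for each.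

What does the calculation give for the energies? Unless something else is named, an energy here is an electronic energy at ωB97M-V/def2-TZVP on geometries from B3LYP-D3(BJ)/def2-SVP in the gas phase and a barrier is counted from the reactant at its lowest located minimum. The overall step comes out with a reaction energy of -6.8 kcal/mol at ωB97M-V/def2-TZVP//B3LYP-D3(BJ)/def2-SVP in the gas phase, in electronic energy, between the reactant and the product, each at its lowest located minimum.

How much does a surrounding medium move the climb? The barrier, counted from the reactant at its lowest located minimum, moves by 0.6 kcal/mol on the way from the gas phase into the SMD (solvation model based on density) continuum model of acetonitrile, at B3LYP-D3(BJ)/def2-SVP, in electronic energy: the two values count as about the same. The barrier, counted from the reactant at its lowest located minimum, moves by 0.5 kcal/mol on the way from the gas phase into the SMD (solvation model based on density) continuum model of toluene, at B3LYP-D3(BJ)/def2-SVP, in electronic energy: the two values count as about the same.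

That leaves the barrier itself, level by level. Keeping the structures of the saddle point and of the minima on both sides as B3LYP-D3(BJ)/def2-SVP gave them, the barrier in electronic energy above the reactant at its lowest located minimum in the gas phase is 30.4 kcal/mol at B3LYP-D3(BJ)/def2-SVP, 29.7 kcal/mol at B3LYP-D3(BJ)/6-31G(d), 27.4 kcal/mol at M06-2X/def2-TZVP, 32.0 kcal/mol at ωB97X-D/def2-SVP and 26.8 kcal/mol at ωB97M-V/def2-TZVP. The blind forecast of 33.0 kcal/mol for the barrier in electronic energy above the reactant at its lowest located minimum at ωB97M-V/def2-TZVP//B3LYP-D3(BJ)/def2-SVP in the gas phase proved 6.2 kcal/mol too high.

What do the two partial bonds measure? The breaking bond starts from Si6-C1 measuring 1.90 Å at the reactant end of the path and then stands at Si6-C1 measuring 2.25 Å at the transition state. The forecast of 2.25 Å for Si6-C1 proved exactly right, which counts as a hit. The optimised saddle point has Si6-O7 measuring 1.92 Å, on the way to Si6-O7 measuring 1.68 Å at the product end of the path. The blind forecast of 1.95 Å for Si6-O7 at the transition state proved 0.03 Å too long, which counts as a hit.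

What motion carries the molecule across? The path runs in one stage, and the saddle point has a single imaginary frequency of 478i cm-1. Si6-O7 makes up 32% of the stretching of the two forming and breaking bonds in the imaginary mode, and Si6-C1 makes up 68% of the stretching of the two forming and breaking bonds in the imaginary mode.

How far have the bonds come at the saddle point? By bond order is meant the Wiberg bond order in the IAO basis, by charge the IAO charge, at B3LYP-D3(BJ)/def2-SVP. The structure there shows Si6-O7 with a bond order of 0.45 at the transition state and Si6-C1 with a bond order of 0.42. Beside them stand C1-C4 with a bond order of 1.34 and C4-O7 with a bond order of 1.34. The migrating atom has a charge of 0.64 e on Si6 at the reactant end of the path and then a charge of 0.76 e on Si6 at the transition state. The oxygen has a charge of -0.41 e on O7 at the reactant end of the path and then a charge of -0.50 e on O7 at the transition state. Si6-O7 has covered 56% of the way to its product bond order, and Si6-C1 has covered 54% of the way to its product bond order. The two forming and breaking bonds have made 55% of their change in bond order on average, with a synchronicity of 0.97 at the transition state. On the look of the saddle point, the blind forecast that the transition state would be central holds: this is a central transition state.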